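`C[C:9]#[C:8]C.C[B:5](Br)[Br:7]`

Each carbon of the triple bond in `C[C:9]#[C:8]C`, C8 and C9, carries one methyl group, and the boron atom B5 of `C[B:5](Br)[Br:7]` carries one methyl group and two bromine atoms, of which one is labelled Br7. With a methyl group on each end, the two ends of the triple bond are alike as drawn. The reaction as drawn is `C[C:9]#[C:8]C.C[B:5](Br)[Br:7]>>C/[C:9](=[C:8](\C)[Br:7])[B:5](C)Br`. As drawn, from left to right, this step is a haloboration of an alkyne, boron and the halogen adding to one side over four centres. Two bonds form and one breaks: C9-B5 forms at one alkyne carbon, C8-Br7 forms at the other, and B5-Br7 breaks. The C9-C8 link, a triple bond in the alkyne, is drawn as a double bond in the product. There C9 bears boron and a methyl group, C8 bears Br7 and a methyl group, and B5 bears C9, a methyl group and one bromine atom. The geometries come from B3LYP-D3(BJ)/def2-SVP; the barriers, electronic energies in the gas phase, count from the separated molecules. The barrier of this step: 6.1 kcal/mol at B3LYP-D3(BJ)/def2-SVP; 8.2 kcal/mol at ωB97M-V/def2-TZVP; the move, +2.1 kcal/mol. Eight of ten of the 53 steps of its class computed alike show a move between +2.6 kcal/mol and +4.9 kcal/mol, with a median of +4.2 kcal/mol: this step lies under the lower end of that span. For a next step of this class computed alike, add the class's median to its barrier at B3LYP-D3(BJ)/def2-SVP and allow 1.6 kcal/mol either way for the barrier at ωB97M-V/def2-TZVP: it held in eight of ten or more of these steps. This step's own two misses: 2.1 kcal/mol with nothing added, 2.1 kcal/mol with the median added (10.3 kcal/mol against 8.2 kcal/mol); the second is outside the allowance. This step is itself among the 53 steps counted.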